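Which bonds have to be made and broken here? Read them off the reaction, atom by atom: `COC(=O)[C:6]1=[C:4](c2cc(F)cc(F)c2)[CH2:7][O:2][C:9](=O)[CH2:3]1>>COC(=O)[C:6]([C:4](c1cc(F)cc(F)c1)=[CH2:7])=[CH2:3].O=[C:9]=[O:2]`. C3-C9 breaks, and C7-O2 breaks. C3-C6 rises to a double bond, and C4-C7 rises to a double bond. O2-C9 rises to a double bond as well. C6-C4 drops to a single bond.

Where do the atoms end up? Walk round the ring as drawn: it has six atoms, C6, C4, C7, O2, C9 and C3. C6 carries the ester group, C4 the difluorophenyl ring, and C9 its carbonyl oxygen. So C9 leaves with O2 and that carbonyl oxygen as carbon dioxide, and the chain C3, C6, C4, C7 remains, with a methylene end at C3 and another at C7. The step drawn here, read from left to right, is a retro-hetero-Diels-Alder loss of carbon dioxide from a 3,6-dihydro-2-pyranone to a diene.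

You have the structures, so what is open? How high is the barrier of this step, and how far does that number differ from level to level? And what of the reaction energy? The saddle point and the minima on both sides were optimised at B3LYP-D3(BJ)/def2-SVP, and each further level you will meet is a single point on those geometries.

Begin with the geometry's own level. The level is B3LYP-D3(BJ)/def2-SVP in the gas phase and the energies are given in electronic energy, unless something else is named; a barrier is counted from the reactant at its lowest located minimum. The calculation gives a barrier in electronic energy above the reactant at its lowest located minimum at B3LYP-D3(BJ)/def2-SVP in the gas phase that comes to 43.6 kcal/mol. And the step as a whole? It comes out with a reaction energy of 2.9 kcal/mol in electronic energy between the separate, relaxed molecules of the two sides at B3LYP-D3(BJ)/def2-SVP in the gas phase.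

Now keep every structure and change the level. What does ωB97M-V/def2-TZVP say? The single points yield a barrier in electronic energy above the reactant at its lowest located minimum at ωB97M-V/def2-TZVP//B3LYP-D3(BJ)/def2-SVP in the gas phase that comes to 49.1 kcal/mol. Going from B3LYP-D3(BJ)/def2-SVP to ωB97M-V/def2-TZVP//B3LYP-D3(BJ)/def2-SVP, in electronic energy in the gas phase, raises the barrier, counted from the reactant at its lowest located minimum, by 5.5 kcal/mol. The whole step comes with a reaction energy of 1.2 kcal/mol in electronic energy between the separate, relaxed molecules of the two sides at ωB97M-V/def2-TZVP//B3LYP-D3(BJ)/def2-SVP in the gas phase.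

The remaining level is ωB97X-D/def2-TZVP. Its single points yield a barrier in electronic energy above the reactant at its lowest located minimum at ωB97X-D/def2-TZVP//B3LYP-D3(BJ)/def2-SVP in the gas phase that comes to 48.1 kcal/mol. Going from B3LYP-D3(BJ)/def2-SVP to ωB97X-D/def2-TZVP//B3LYP-D3(BJ)/def2-SVP, in electronic energy in the gas phase, raises the barrier, counted from the reactant at its lowest located minimum, by 4.5 kcal/mol. The whole step, finally, comes out with a reaction energy of -0.1 kcal/mol in electronic energy between the separate, relaxed molecules of the two sides at ωB97X-D/def2-TZVP//B3LYP-D3(BJ)/def2-SVP in the gas phase.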